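Start with what hangs on the ring of `C[C@@H:8]1[O:7][CH:1]=[C:4]1c1ccoc1`. C8 carries a methyl group and a hydrogen, C1 carries a hydrogen, and C4 carries a furan ring, attached through one of its ring carbons. O7 links C8 and C1. The drawn ring has four members, one of them an oxygen, and it holds one carbon-carbon double bond.

The step as drawn is `C[C@@H:8]1[O:7][CH:1]=[C:4]1c1ccoc1>>C/[CH:8]=[C:4](\c1ccoc1)[CH:1]=[O:7]`.

The step drawn here, read from left to right, is a four-electron ring opening of a 2H-oxete.

Comparing the two sides, O7-C8 breaks. O7-C1 rises to a double bond, C4-C8 rises to a double bond, and C1-C4 drops to a single bond. The methyl group ends up on one end of the new carbon-carbon double bond, and the furan ring on the other.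

That leaves some practical questions. How far has the breaking bond stretched at the top of the climb? How far have the other three bonds moved by that point? Does charge pile up on the oxygen as the ring opens? How high is the climb, and where does the step end?

Bond orders are Wiberg bond orders in the IAO basis and charges are IAO charges, at B3LYP-D3(BJ)/def2-SVP.

The breaking bond starts with O7-C8 measuring 1.48 Å at the reactant end of the path and the optimised saddle point has O7-C8 measuring 1.98 Å at the transition state. O7-C8 stands at 46% of its change in bond order, with an O7-C8 bond order of 0.52. The other three bonds show an O7-C1 bond order of 1.39, a C4-C8 bond order of 1.19 and a C1-C4 bond order of 1.45.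

The transition state is central, and along the path the bonds change in one stage.

Now the charges at the two ends of the breaking bond. On the oxygen side the calculation has O7 with a charge of -0.37 e at the reactant end of the path and O7 with a charge of -0.42 e at the transition state. On the carbon side it has C8 with a charge of 0.12 e at the reactant end of the path and C8 with a charge of 0.10 e at the transition state.

What remains is the energy. Barriers are counted from the reactant at its lowest located minimum; unless something else is named they are given in free energy (harmonic, 1 atm), in the gas phase, at ωB97X-D/def2-SVP//B3LYP-D3(BJ)/def2-SVP.

Getting over the top costs a 26.3 kcal/mol barrier in free energy (harmonic, 1 atm) above the reactant at its lowest located minimum at ωB97X-D/def2-SVP//B3LYP-D3(BJ)/def2-SVP in the gas phase.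

On the far side lies the open product `C/C=C(/C=O)c1ccoc1`, and the step closes with a reaction energy of -23.8 kcal/mol in free energy (harmonic, 1 atm) between the separate, relaxed molecules of the two sides at ωB97X-D/def2-SVP//B3LYP-D3(BJ)/def2-SVP in the gas phase.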